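`C[C:5](N[C@H:2](O)[CH:9]=O)=[O:7]`

The bonds to be made and broken, C2-C5, C9-O7 and C2-C9, and the carbonyl bond C5-O7 are read off the labelled atoms of `C[C:5](N[C@H:2](O)[CH:9]=O)=[O:7]>>C[C@:5]1([O:7][CH:9]=O)N[C@@H:2]1O`. In this step a carbon-carbon bond forms, a carbon-oxygen bond forms, a carbon-carbon bond breaks and a carbon-oxygen double bond becomes a single bond; the steps of its class, steps that start from one molecule, taken from two public data sets and computed anew, all share this pattern of bonds between the same elements. The sorting looks at the changing bonds and at which of them share an atom, at nothing beyond in the molecule; the members hold up to 10 non-hydrogen atoms. The reactant is an acetamide whose nitrogen carries C2. C5, the amide carbon, bears the methyl group, that nitrogen and the doubly bonded O7. C2 is a stereocentre with a hydroxyl group, a hydrogen, the nitrogen and C9; C9 is an aldehyde carbon with its own hydrogen and doubly bonded oxygen. The reacting atoms stand in two bonded pairs, C2 with C9 and C5 with O7, and the step exchanges the partners. At the saddle point C2, C5, O7 and C9 make up a ring of four atoms. C2-C9 breaks, C2-C5 forms, C9-O7 forms and C5-O7 drops to a single bond. The new bond C2-C5 closes a three-membered ring of C2, C5 and the nitrogen, an aziridine. C2 now bears a hydroxyl group and a hydrogen on this ring; C5 bears the methyl group and O7, and is a new stereocentre. O7 links C5 to C9, now the carbon of a formate ester. Geometries from B3LYP-D3(BJ)/def2-SVP; on them electronic energies in the gas phase, barriers from the minimum at the reactant end of the path. Between M06-2X/def2-TZVP and ωB97M-V/def2-TZVP this step's barrier moves by +2.6 kcal/mol: from 83.4 kcal/mol to 86.0 kcal/mol. That move has a median of +0.6 kcal/mol in its class (119 steps computed alike) and runs from -1.3 kcal/mol to +2.0 kcal/mol in eight of ten: this step lies over the upper end of that span. The class moves by +0.6 kcal/mol in the median, by less than its allowance; on a single step the median may help or not; the barrier at ωB97M-V/def2-TZVP of a next step computed alike is estimated by its barrier at M06-2X/def2-TZVP with the class's median added, give or take 1.9 kcal/mol: the sum lay that near in eight of ten or more of the steps counted. If nothing is added, this step's barrier at M06-2X/def2-TZVP is 2.6 kcal/mol off the one at ωB97M-V/def2-TZVP; once the median is added the distance is 2.0 kcal/mol (the sum: 84.0 kcal/mol): outside the allowance. This step belongs to the 119 steps counted.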